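`O=[S:7]1(=O)[CH2:1][CH:4]=[CH:2][C@@H:9]1Cc1ccccc1`

Two bonds have to break here: C1-S7 and C9-S7, the two bonds that tie S7 into the five-membered ring of `O=[S:7]1(=O)[CH2:1][CH:4]=[CH:2][C@@H:9]1Cc1ccccc1`. Along the carbon chain, C1-C4 rises to a double bond, C2-C9 rises to a double bond, and C4-C2 drops to a single bond. The benzyl group stays on C9 and ends up on the diene `C=C/C=C\Cc1ccccc1`, while S7 leaves with its two oxygens as `O=S=O`.

We have one saddle point for this change, optimised at B3LYP-D3(BJ)/def2-SVP along with the minima on both sides. Every other level on our board is a single point on those geometries. How high is the barrier at each level? And how far apart do the numbers stand from one level to another?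

Before we write anything down, energies are given in electronic energy at B3LYP-D3(BJ)/def2-SVP in the gas phase, unless something else is named, and a barrier is counted from the reactant at its lowest located minimum. We begin where the geometries come from, with a barrier of 25.0 kcal/mol in electronic energy above the reactant at its lowest located minimum at B3LYP-D3(BJ)/def2-SVP in the gas phase. Take the dispersion term away and the calculation gives a barrier of 24.1 kcal/mol in electronic energy above the reactant at its lowest located minimum at B3LYP/def2-SVP//B3LYP-D3(BJ)/def2-SVP in the gas phase. Now we turn to another functional on that basis set, and the computed answer is a barrier of 32.2 kcal/mol in electronic energy above the reactant at its lowest located minimum at PBE0-D3(BJ)/def2-SVP//B3LYP-D3(BJ)/def2-SVP in the gas phase. Two levels remain, each with a basis set of its own. The first of them brings a barrier of 32.8 kcal/mol in electronic energy above the reactant at its lowest located minimum at M06-2X/6-311+G(d,p)//B3LYP-D3(BJ)/def2-SVP in the gas phase. The last on the board comes out with a barrier of 37.8 kcal/mol in electronic energy above the reactant at its lowest located minimum at ωB97X-D/def2-TZVP//B3LYP-D3(BJ)/def2-SVP in the gas phase.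

What about the two sides of the reaction, the ring on the left and the two separated molecules on the right? We start again from the source of the geometries, with a 10.3 kcal/mol reaction energy in electronic energy between the separate, relaxed molecules of the two sides at B3LYP-D3(BJ)/def2-SVP in the gas phase. Beneath it we write a 1.0 kcal/mol reaction energy in electronic energy between the separate, relaxed molecules of the two sides at B3LYP/def2-SVP//B3LYP-D3(BJ)/def2-SVP in the gas phase. The next line carries a 21.1 kcal/mol reaction energy in electronic energy between the separate, relaxed molecules of the two sides at PBE0-D3(BJ)/def2-SVP//B3LYP-D3(BJ)/def2-SVP in the gas phase. Then comes a 15.0 kcal/mol reaction energy in electronic energy between the separate, relaxed molecules of the two sides at M06-2X/6-311+G(d,p)//B3LYP-D3(BJ)/def2-SVP in the gas phase. The bottom line has a 16.5 kcal/mol reaction energy in electronic energy between the separate, relaxed molecules of the two sides at ωB97X-D/def2-TZVP//B3LYP-D3(BJ)/def2-SVP in the gas phase.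

How far does each of the other levels stand from the one that gave the geometries? We start with the dispersion term alone: at B3LYP-D3(BJ)/def2-SVP, in electronic energy, the D3(BJ) dispersion term moves the barrier, counted from the reactant at its lowest located minimum, by 0.9 kcal/mol, which counts as about the same. On the next line, set against B3LYP-D3(BJ)/def2-SVP, PBE0-D3(BJ)/def2-SVP//B3LYP-D3(BJ)/def2-SVP raises the barrier, counted from the reactant at its lowest located minimum, by 7.2 kcal/mol, both in electronic energy in the gas phase. On the line below it, set against B3LYP-D3(BJ)/def2-SVP, M06-2X/6-311+G(d,p)//B3LYP-D3(BJ)/def2-SVP raises the barrier, counted from the reactant at its lowest located minimum, by 7.8 kcal/mol, both in electronic energy in the gas phase. And at the bottom of the board, set against B3LYP-D3(BJ)/def2-SVP, ωB97X-D/def2-TZVP//B3LYP-D3(BJ)/def2-SVP raises the barrier, counted from the reactant at its lowest located minimum, by 12.8 kcal/mol, both in electronic energy in the gas phase.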